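`[CH3:7][OH:2].C1COC(C[CH:4]=[O:9])O1`

Which of the bonds Ha-C7, O2-Hb, Ha-C4 and Hb-O9 break and which form in `[CH3:7][OH:2].C1COC(C[CH:4]=[O:9])O1>>[CH2:7]=[O:2].C1COC(C[CH2:4][OH:9])O1`, and what barrier does the step carry? The step drawn here, read from left to right, is an uncatalysed transfer of two hydrogens from an alcohol to a carbonyl group. Ha-C7 and O2-Hb break; Ha-C4 and Hb-O9 form. The alcohol is methanol, `[CH3:7][OH:2]`: C7 bears three hydrogens, Ha among them, and is singly bonded to O2, and O2 bears Hb. The carbonyl partner is the aldehyde `[O:9]=[CH:4]CC1OCCO1`: C4 bears one hydrogen and a methylene group and is doubly bonded to O9. That methylene group links C4 to a carbon of a five-membered ring with two oxygens, and this ring carbon is bonded to both of them. C7-O2 rises to a double bond, and C4-O9 drops to a single bond. The products are formaldehyde, `[CH2:7]=[O:2]`, in which C7 now bears two hydrogens and O2 bears none, and the primary alcohol `[OH:9][CH2:4]CC1OCCO1`, in which C4 now bears Ha and O9 bears Hb. In this class two molecules meet at the saddle point; level, geometries and harmonic frequencies: B3LYP-D3(BJ)/def2-SVP, gas phase; both barriers count from the separated molecules. To the electronic barrier is added the change in zero-point energy, the energy that a molecule's vibrations keep even at absolute zero. For this step the calculation gives 19.8 kcal/mol in electronic energy and 17.7 kcal/mol with zero-point energy: its correction is -2.1 kcal/mol. Four in five of 131 counted steps of the class show a correction from -2.9 kcal/mol to -2.0 kcal/mol, median -2.4 kcal/mol; this step's correction lies inside that range. With 2.4 kcal/mol taken off, the electronic barrier met the barrier with zero-point energy within 0.5 kcal/mol in at least four of five counted steps; the same serves for a further step of the class. For this step the median correction gives 17.4 kcal/mol, the computed barrier 17.7 kcal/mol: a gap of 0.3 kcal/mol, inside the margin.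

How often such an estimate holds was counted on some computed cases of the class; for further cases it may hold less often.

With the geometries unchanged, a better level, ωB97M-V/def2-TZVP, gives this step an electronic barrier of 29.3 kcal/mol.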